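`CC(C)/[CH:8]=[S+:6]/[O-:2].COC(=O)OC[C:5]#[CH:9]`

Let us draw the four pairs of reactants on the board and look at what sits next to the atoms that react. One partner is the same every time, `CC(C)/[CH:8]=[S+:6]/[O-:2]`: C8 carries a hydrogen and a branched alkyl group, and it is doubly bonded to S6, which carries O2. The other partner is a terminal alkyne, with a bare hydrogen on C9 and a methylene group on C5. We write out the whole change for one member: `CC(C)/[CH:8]=[S+:6]/[O-:2].COC(=O)OC[C:5]#[CH:9]>>COC(=O)OC[C:5]1=[CH:9][O:2][S:6][C@H:8]1C(C)C`.

Two bonds are made: C8-C5 forms and O2-C9 forms. The reacting atoms make a ring of five atoms at the transition state. C8-S6 drops to a single bond. C5-C9 is a triple bond as drawn on the left and a double bond as drawn on the right.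

What differs sits on that methylene group, one atom out from C5. The methoxycarbonyloxy member, `C#CCOC(=O)OC`, has an oxygen bonded straight to the methylene group, and that oxygen leads on to a carbonyl carbon bearing a methoxy group. The other three have a carbon in that place, a second methylene group. In the acetoxymethyl member, `C#CCCOC(C)=O`, this second methylene group holds an ester oxygen. In the propyl member, `C#CCCCC`, the chain runs on as saturated carbon. In the (methoxycarbonyl)methyl member, `C#CCCC(=O)OC`, the second methylene group holds the carbonyl carbon of an ester.

What would one make of this from the drawings alone? The forecaster reasoned that O2, the nucleophilic end, attaching at the unsubstituted C9 would make the alkyne the acceptor, with negative character building at C5. It reasoned that a group pulling electron density away from C5 would stabilise that charge and lower the barrier, and that a plain alkyl chain would raise it. The forecaster expected the order to follow the distance and strength of the withdrawing group. The methoxycarbonyloxy member should have the lowest barrier, with its oxygen directly on the propargylic carbon and a carbonate group making that oxygen still more withdrawing. The acetoxymethyl member should come second, its ester oxygen standing further out along the chain. The (methoxycarbonyl)methyl member should come third, since a carbonyl carbon at that distance should withdraw less strongly than an oxygen there. The propyl member should have the highest barrier of the four, with only a saturated chain that should donate mildly.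

Before any energy goes on the board, we fix one convention: unless something else is named, an energy here is an electronic energy at ωB97M-V/def2-TZVP on geometries from B3LYP-D3(BJ)/def2-SVP in the gas phase, and a barrier is counted from the separated molecules. Now the four barriers.

The blind forecast that the barriers would rise in the order the methoxycarbonyloxy member, the acetoxymethyl member, the (methoxycarbonyl)methyl member and the propyl member holds as far as the calculation tells them apart: in rising order of the barrier in electronic energy above the separated molecules at ωB97M-V/def2-TZVP//B3LYP-D3(BJ)/def2-SVP in the gas phase: the methoxycarbonyloxy member, 21.1 kcal/mol; the (methoxycarbonyl)methyl member, 23.0 kcal/mol, and the acetoxymethyl member, 23.0 kcal/mol, and the propyl member, 23.5 kcal/mol, about the same. Across the series the calculation has a range of 2.4 kcal/mol between the lowest and the highest value of the barrier in electronic energy above the separated molecules at ωB97M-V/def2-TZVP//B3LYP-D3(BJ)/def2-SVP in the gas phase in the series. Beside that we note a range of 3.0 kcal/mol between the lowest and the highest value of the barrier in electronic energy above the separated molecules at B3LYP-D3(BJ)/def2-SVP in the gas phase in the series.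

Next we ask about the reaction energy, from the two separate reactants to the ring. We start from a reaction energy for the methoxycarbonyloxy member of -56.6 kcal/mol in electronic energy between the separate, relaxed molecules of the two sides at ωB97M-V/def2-TZVP//B3LYP-D3(BJ)/def2-SVP in the gas phase. Beside it goes a reaction energy for the acetoxymethyl member of -53.0 kcal/mol in electronic energy between the separate, relaxed molecules of the two sides at ωB97M-V/def2-TZVP//B3LYP-D3(BJ)/def2-SVP in the gas phase. Then we write a reaction energy for the propyl member of -51.8 kcal/mol in electronic energy between the separate, relaxed molecules of the two sides at ωB97M-V/def2-TZVP//B3LYP-D3(BJ)/def2-SVP in the gas phase. We add a reaction energy for the (methoxycarbonyl)methyl member of -52.6 kcal/mol in electronic energy between the separate, relaxed molecules of the two sides at ωB97M-V/def2-TZVP//B3LYP-D3(BJ)/def2-SVP in the gas phase.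

Now the saddle point itself, and one more convention: bond orders are Wiberg bond orders in the IAO basis and charges are IAO charges, at B3LYP-D3(BJ)/def2-SVP. The transition state is early in all four members. At the transition state of the methoxycarbonyloxy member, C8-C5 and O2-C9 are about equally far along, and at the transition state of the propyl member, C8-C5 and O2-C9 are about equally far along. The two forming bonds have made 30% of their change in bond order on average at the transition state of the methoxycarbonyloxy member, and the two forming bonds have made 31% of their change in bond order on average at the transition state of the propyl member.

How evenly do the bonds change? The optimised structures give a synchronicity of 0.97 at the transition state of the methoxycarbonyloxy member and a synchronicity of 0.95 at the transition state of the acetoxymethyl member. Beside these stand a synchronicity of 0.92 at the transition state of the propyl member and a synchronicity of 0.92 at the transition state of the (methoxycarbonyl)methyl member.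

Then one length, the carbon-carbon contact. In rising order of the length of C8-C5 at the transition state: the (methoxycarbonyl)methyl member, 2.25 Å, and the propyl member, 2.26 Å, and the acetoxymethyl member, 2.27 Å, about the same; the methoxycarbonyloxy member, 2.31 Å.

The two carbons of the alkyne are C5 and C9, and their charges go on the board member by member. We have C5 with a charge of -0.11 e at the transition state of the methoxycarbonyloxy member and C9 with a charge of -0.11 e. Beneath them we put C5 with a charge of -0.09 e at the transition state of the acetoxymethyl member and C9 with a charge of -0.13 e. The next line holds C5 with a charge of -0.08 e at the transition state of the propyl member and C9 with a charge of -0.14 e. We finish the column with C5 with a charge of -0.08 e at the transition state of the (methoxycarbonyl)methyl member and C9 with a charge of -0.14 e.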